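I begin with the drawing: `[Pd+:5](<-[OH:4][B-:3](O)([c:1]1sccc1)O)([c:6]1c(Oc2ccccc2)nc(N)c(C(=O)N=C(N)N)n1)<-[P:2](C1CCCCC1)(C1CCCCC1)C1CCCCC1>>[Pd:5](<-[OH:4][B:3](O)O)([c:6]1c(nc(c(n1)C(=O)N=C(N)N)N)Oc1ccccc1)([c:1]1cccs1)<-[P:2](C1CCCCC1)(C1CCCCC1)C1CCCCC1`. I start on the thiophene ring at C1. C1 holds B3, and B3 holds two hydroxyl groups and O4. O4 gives both its electrons to Pd5. Pd5 also holds P2 and C6, a carbon of a pyrazine ring. That ring carries a phenoxy group, an amino group and an acylguanidine arm. What happens here is the transmetalation of an aryl boronate to palladium. I see that the thienyl group is the one that moves. The neural network potential OrbMol v2 provided both geometries and energies. First I note the ligand: the phosphine is tricyclohexylphosphine, bound through P2. The bond Pd5-C1 is completed, and C1-B3 is lost.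

The drawing leaves me with questions. Where does C1 sit against Pd5 at the start? What faces what on the metal as the group travels? Does C6 stay put? What happens to the boron centre along the way?

I take them in turn. C1 already touches Pd5 at the start, though the drawing shows no bond between the two. Pd5-C1 is 2.39 Å before the step, 2.15 Å at the saddle point and 2.04 Å after the step. C1-B3 is 1.65 Å before the step and 1.94 Å in the transition structure. Around Pd5, C1 faces P2 and O4 faces C6 at the saddle. At the saddle point the angle C6-Pd5-C1 comes to 92°; it is 105° before the step and 83° after the step. At the saddle point the angle C6-Pd5-O4 comes to 161°; it is 171° before the step and 168° after the step. At the saddle point Pd5-C6 is 1.98 Å; it is 1.98 Å before the step and 1.97 Å after the step. Now I turn to boron. At the saddle point the sum of the three oxygen-boron-oxygen angles at B3 comes to 341°; it is 331° before the step and 360° after the step. B3-O4 stands at 1.48 Å at the transition state, against 1.53 Å before the step and 1.39 Å after the step. The potential mimics ωB97M-V with def2-TZVPD. I am ready for the energies, and I keep one convention in mind. Numbers mean gas-phase electronic energy, counted from the starting minimum, except where stated. The step costs a 6.3 kcal/mol barrier in electronic energy, or a free energy barrier of 5.7 kcal/mol at 298 K (low modes treated after Grimme). The path started from one initial conformer. The end lies 11.5 kcal/mol below the start in electronic energy. The path also holds a return barrier of 17.8 kcal/mol in electronic energy. The free energy of the step at 298 K comes to -12.1 kcal/mol. This is a single step of the cycle, from a complex taken as already formed.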